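Look at `O=[CH:7][O:2][NH:1][NH2:6]` with me and read what is bonded to what. The formyl carbon C7 carries a carbonyl oxygen, a hydrogen and the ester-type oxygen O2. O2 is bonded to N1, which bears one hydrogen, and N1 is bonded to N6, the terminal amino nitrogen with two hydrogens. So the chain runs C7, O2, N1, N6, with the amino group at one end and the formyl group at the other.

What has to happen to reach `N=O` and `NC=O`? The whole change is `O=[CH:7][O:2][NH:1][NH2:6]>>[O:2]=[NH:1].O=[CH:7][NH2:6]`. The bond N6-C7 forms, which puts the amino nitrogen on the formyl carbon. The bond C7-O2 breaks, and the bond N1-N6 breaks. The bond N1-O2 rises to a double bond in the fragment that leaves. Which atoms are involved? Just the four of the chain, and at the saddle point the reacting atoms form a ring of four atoms. No hydrogen changes its place.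

Now you need an energy, and with it a convention: unless something else is named, an energy here is an electronic energy at B3LYP-D3(BJ)/def2-SVP in the gas phase, and a barrier is counted from the minimum at the reactant end of the path. The saddle point and the minima on both sides of it were optimised at that level; every other level named below is a single point on those structures.

How high is the barrier for this four-atom exchange, and what does each level make of it? For this step, on the geometries optimised at B3LYP-D3(BJ)/def2-SVP, the saddle point's and those of the minima on both sides, the barrier in electronic energy above the minimum at the reactant end of the path in the gas phase comes to 59.7 kcal/mol at B3LYP-D3(BJ)/def2-SVP, 60.6 kcal/mol at M06-2X/def2-TZVP and 58.9 kcal/mol at ωB97M-V/def2-TZVP.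

How large is each shift against the level of the geometries? Take the levels one after another. For the one, going from B3LYP-D3(BJ)/def2-SVP to M06-2X/def2-TZVP//B3LYP-D3(BJ)/def2-SVP, in electronic energy in the gas phase, moves the barrier, counted from the minimum at the reactant end of the path, by 0.8 kcal/mol, which counts as about the same. For the other, going from B3LYP-D3(BJ)/def2-SVP to ωB97M-V/def2-TZVP//B3LYP-D3(BJ)/def2-SVP, in electronic energy in the gas phase, moves the barrier, counted from the minimum at the reactant end of the path, by 0.8 kcal/mol, which counts as about the same.

And where do the products lie relative to the starting minimum? The calculation finds a reaction energy in electronic energy between the minima at the two ends of the path at B3LYP-D3(BJ)/def2-SVP in the gas phase that comes to 5.9 kcal/mol. Next to it stands a reaction energy in electronic energy between the minima at the two ends of the path at M06-2X/def2-TZVP//B3LYP-D3(BJ)/def2-SVP in the gas phase that comes to 7.1 kcal/mol. The third level yields a reaction energy in electronic energy between the minima at the two ends of the path at ωB97M-V/def2-TZVP//B3LYP-D3(BJ)/def2-SVP in the gas phase that comes to 6.0 kcal/mol.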